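`N#Cc1ccc([C@@H:4]2[CH:2]=[CH:9][CH2:7][C:1](=O)[O:5]2)cc1>>N#Cc1ccc(/[CH:4]=[CH:2]/[CH:9]=[CH2:7])cc1.O=[C:1]=[O:5]`

`CC(C)(C)[C@H:4]1[CH:2]=[CH:9][CH2:7][C:1](=O)[O:5]1>>CC(C)(C)/[CH:4]=[CH:2]/[CH:9]=[CH2:7].O=[C:1]=[O:5]`

One class holds both reactions shown: taken from left to right as drawn, either one is a retro-hetero-Diels-Alder loss of carbon dioxide from a 3,6-dihydro-2-pyranone to a diene.

Both members have one molecule on the left-hand side, a six-membered ring with one ring oxygen, a carbonyl group and one carbon-carbon double bond. Both have two molecules on the right-hand side, carbon dioxide and an open-chain diene. Read round the ring, the carbonyl carbon C1 is bonded to C7, C7 to C9, C9 by a double bond to C2, C2 to C4, C4 to O5, and O5 back to C1. Two bonds break: C7-C1 and C4-O5. O5-C1 rises to a double bond, which gives carbon dioxide. In the chain that remains, C7-C9 rises to a double bond, C2-C4 rises to a double bond, and C9-C2 drops to a single bond. C7 is now the methylene end of the diene. The one group that is changed stands on C4: a 4-cyanophenyl group in the 4-cyanophenyl member and a tert-butyl group in the tert-butyl member. On the left-hand side, this group sits on an atom whose bond to O5 breaks. On the right-hand side, it sits on the same atom, now an end of the C2-C4 double bond. The cyano group stands further off, on the benzene ring at the position opposite the carbon bonded to C4.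

Two reaction energies within 1.0 kcal/mol of each other are too close to call; otherwise the more negative one is named as the lower; either member's reaction energy is a difference between the separate, relaxed molecules of the two sides: right-hand side less left-hand side; in the solvent model no structure is relaxed again: reactants and products stand as optimised in the gas phase; the four reaction energies are electronic energies, computed at B3LYP-D3(BJ)/def2-SVP.

In the gas phase the reaction energy of the 4-cyanophenyl member is -4.7 kcal/mol and that of the tert-butyl member 3.8 kcal/mol; the two differ by 8.5 kcal/mol, with the 4-cyanophenyl member the lower.

The reaction energies in a conductor-like polarizable continuum model of acetonitrile are -1.5 kcal/mol (the 4-cyanophenyl member) and 6.9 kcal/mol (the tert-butyl member): the 4-cyanophenyl member is lower in reaction energy by 8.4 kcal/mol.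

The tert-butyl member's reaction energy less the 4-cyanophenyl member's equals the energy of an exchange on paper, in which the tert-butyl member's reaction runs forwards and the 4-cyanophenyl member's backwards.

The step from the gas phase to the conductor-like model of acetonitrile changes the reaction energy of the 4-cyanophenyl member by +3.2 kcal/mol and that of the tert-butyl member by +3.1 kcal/mol: the difference goes from +8.5 kcal/mol to +8.4 kcal/mol, a change of 0.1 kcal/mol.

The count for this class covers 300 pairs built from 247 reactions: 0.5 kcal/mol is the median size of a difference's change, 3.2 kcal/mol that of a reaction energy's shift; in eight pairs out of ten the change is 1.0 kcal/mol or less; a lower member can be named in the gas phase in 215 pairs: in the conductor-like model of acetonitrile the same member is lower in 198, the other in 1, and the call is too close in 16; this pair is part of that count.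

On a further pair from this class, the difference in the conductor-like model of acetonitrile can be put equal to the one in the gas phase, a rule that is off by 1.0 kcal/mol or less eight times out of ten; in 198 of the 215 ranked pairs the lower member stays the same; single reaction energies are shifted at least twice as much, 3.2 kcal/mol against 0.5 kcal/mol in the median; what is measured is the change of medium, not the error of the continuum model.

The rule, applied to this pair, misses by 0.1 kcal/mol, within the 1.0 kcal/mol allowed; and the 4-cyanophenyl member keeps the lower reaction energy from the gas phase to the conductor-like model of acetonitrile.

How often such an estimate holds was counted on some computed cases of the class; for further cases it may hold less often.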